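Start with what sits on the reacting atoms of the diene `CO/[CH:4]=[CH:2]/[CH:8]=[CH:7]/C` and the aldehyde `FC(F)C[CH:6]=[O:1]`. C4 carries the methoxy group and C7, at the far end of the diene, carries a methyl group. C2 and C8 between them carry only hydrogen. On the aldehyde, C6 carries a hydrogen and a difluoroethyl chain, and O1 is the carbonyl oxygen.

Each product is a six-membered ring with one oxygen in it, and the aldehyde can add in either sense. On path 1 and path 2, C7-C6 forms and C4-O1 forms, so the methoxy carbon ends up carrying the ring oxygen as well. On path 3 and path 4, C4-C6 forms and C7-O1 forms, which puts the ring oxygen on the methyl-bearing carbon. On all four paths C6-O1 drops to a single bond, C4-C2 and C8-C7 drop to single bonds, and C2-C8 rises to a double bond. The products are `CO[C@H:4]1[CH:2]=[CH:8][C@@H:7](C)[C@@H:6](CC(F)F)[O:1]1` for path 1, `CO[C@H:4]1[CH:2]=[CH:8][C@@H:7](C)[C@H:6](CC(F)F)[O:1]1` for path 2, `CO[C@@H:4]1[CH:2]=[CH:8][C@H:7](C)[O:1][C@@H:6]1CC(F)F` for path 3 and `CO[C@@H:4]1[CH:2]=[CH:8][C@H:7](C)[O:1][C@H:6]1CC(F)F` for path 4. The two products of a pair differ at C6 alone. The reacting atoms form a ring of six atoms at each transition state, with path 1 and path 3 endo and path 2 and path 4 exo.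

The forecaster reasoned that the methoxy group would push electron density through the diene and make C7 the most nucleophilic carbon. It reasoned that the electrophilic carbon C6 should pair with C7. O1 was expected to close onto C4 because that carbon should best carry developing positive charge next to the methoxy oxygen. The forecaster judged that path 1 and path 2 would have clearly lower barriers than path 3 and path 4, where the match would be lost. The forecaster thought that weak attractive contacts of the difluoroethyl chain would favour the endo arrangement in each pair. The forecaster expected that the barriers would rise in the order path 1, path 2, path 3, path 4.

Unless something else is named, an energy here is an electronic energy at ωB97M-V/def2-TZVP on geometries from B3LYP-D3(BJ)/def2-SVP in the gas phase and a barrier is counted from the separated molecules. The blind forecast that the barriers would rise in the order path 1, path 2, path 3 and path 4 holds: in rising order of the barrier in electronic energy above the separated molecules at ωB97M-V/def2-TZVP//B3LYP-D3(BJ)/def2-SVP in the gas phase: path 1, 17.3 kcal/mol; path 2, 18.6 kcal/mol; path 3, 23.1 kcal/mol; path 4, 24.2 kcal/mol.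

Now the saddle points, taken in the order path 3, path 4, path 2, path 1. Bond orders are Wiberg bond orders in the IAO basis, at B3LYP-D3(BJ)/def2-SVP.

Take path 3. The optimised structure has 2.03 Å for C4-C6 and 2.03 Å for C7-O1 at the transition state of path 3, and the two forming bonds have made 42% of their change in bond order on average. It comes with a synchronicity of 0.87 at the transition state of path 3, and the transition state of path 3 is central.

Path 4 makes the same pair of new bonds with the exo shape. Its saddle point has 2.03 Å for C4-C6 and 1.99 Å for C7-O1 at the transition state of path 4, and the two forming bonds have made 45% of their change in bond order on average. That structure carries a synchronicity of 0.90 at the transition state of path 4, and the transition state of path 4 is central.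

Path 2 brings the other pair of new bonds, C7-C6 and C4-O1, with the exo shape. The calculation locates its saddle point at 2.01 Å for C7-C6 and 2.10 Å for C4-O1 at the transition state of path 2, and the two forming bonds have made 40% of their change in bond order on average. At the transition state of path 2, C7-C6 is further along than C4-O1. Here we find a synchronicity of 0.71 at the transition state of path 2, and the transition state of path 2 is early.

Path 1 has that pair of new bonds with the endo shape. Its optimised structure shows 1.99 Å for C7-C6 and 2.15 Å for C4-O1 at the transition state of path 1, and the two forming bonds have made 38% of their change in bond order on average. At the transition state of path 1, C7-C6 is further along than C4-O1. This one has a synchronicity of 0.66 at the transition state of path 1, and the transition state of path 1 is early.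

Now the barriers. The barrier in electronic energy above the separated molecules at ωB97M-V/def2-TZVP//B3LYP-D3(BJ)/def2-SVP in the gas phase of path 2 lies 1.3 kcal/mol above that of path 1. Path 1 is favoured over path 2, of the paths computed. Across the two pairs of new bonds, the barrier in electronic energy above the separated molecules at ωB97M-V/def2-TZVP//B3LYP-D3(BJ)/def2-SVP in the gas phase of path 1 lies 5.8 kcal/mol below that of path 3. Set against path 4, the barrier in electronic energy above the separated molecules at ωB97M-V/def2-TZVP//B3LYP-D3(BJ)/def2-SVP in the gas phase of path 1 lies 6.9 kcal/mol below that of path 4.

Now the products. In rising order of the reaction energy in electronic energy between the separate, relaxed molecules of the two sides at ωB97M-V/def2-TZVP//B3LYP-D3(BJ)/def2-SVP in the gas phase: path 2, -33.0 kcal/mol; path 1, -30.7 kcal/mol; path 3, -26.3 kcal/mol; path 4, -25.1 kcal/mol. Does the reaction energy go along with the barrier here?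

Among the four paths, in five of the six pairs that differ in both, the lower barrier in electronic energy above the separated molecules at ωB97M-V/def2-TZVP//B3LYP-D3(BJ)/def2-SVP in the gas phase goes with the lower reaction energy between the separate, relaxed molecules of the two sides, in the other one with the higher.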